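In `CCC[CH-:1][N+:6](C)(C)[CH2:8][CH3:2]>>CCC[CH2:1][N:6](C)C.[CH2:8]=[CH2:2]`, the nitrogen N6 carries two methyl groups, an ethyl group and the carbon C1; N6 bears the formal positive charge, and C1 bears the formal negative charge, one hydrogen and a propyl chain.

The step drawn here, read from left to right, is an alpha',beta elimination of a free ammonium ylide over five centres, the ylide carbon taking the beta hydrogen, giving an alkene and a tertiary amine.

The reactant `CCC[CH-:1][N+:6](C)(C)[CH2:8][CH3:2]` is a single molecule with both formal charges on adjacent atoms. In its ethyl group, C8 is the methylene carbon bound to N6, and C2 is the methyl carbon that holds H2. The product side has two neutral molecules, the amine `CCC[CH2:1][N:6](C)C` and the alkene `[CH2:8]=[CH2:2]`. H2 passes from C2 to C1: H2-C2 breaks, and the new bond H2-C1 forms. C8-N6 breaks as well, which detaches the two-carbon unit from the nitrogen. C2-C8 rises to a double bond. C1, now with two hydrogens, is a methylene group between the propyl chain and N6. In the amine, N6 has three carbon substituents: two methyl groups and the butyl chain that contains C1.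

A reaction energy is the difference between the separate, relaxed molecules of the two sides; both levels are run on one set of geometries, from B3LYP-D3(BJ)/def2-SVP; the energies are electronic, in the gas phase. The reaction energy of this step is -39.7 kcal/mol at B3LYP-D3(BJ)/def2-SVP, -40.6 kcal/mol at B3LYP-D3(BJ)/def2-TZVP; the shift is -0.9 kcal/mol. In this class, with 35 steps counted, shifts run from -3.3 kcal/mol to -1.0 kcal/mol in eight cases of ten, with a median of -2.2 kcal/mol; this step, one of those counted, lies over that span. On a further step of the class, its reaction energy at B3LYP-D3(BJ)/def2-SVP less 2.2 kcal/mol stands for the one at B3LYP-D3(BJ)/def2-TZVP, with a margin of 1.2 kcal/mol, as far as that span reaches from the median; what the margin covers is the shift's spread among the counted steps, not the error of either level; in this class the margin exceeds half of the median shift (1.2 kcal/mol against 2.2 kcal/mol): eight of ten counted steps shift the same way, by anything from -3.3 kcal/mol to -1.0 kcal/mol, so the rule gives the direction rather than the size. Worked on this step, -39.7 kcal/mol less 2.2 kcal/mol makes -41.9 kcal/mol; at B3LYP-D3(BJ)/def2-TZVP the calculation gives -40.6 kcal/mol, a gap of 1.3 kcal/mol, outside the margin; the rule aside, only 0.9 kcal/mol separates the value at B3LYP-D3(BJ)/def2-SVP from the value at B3LYP-D3(BJ)/def2-TZVP: the estimate lies further off than that.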